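`c12c(C)cc(C)nc2n(Cc2cc(c(OC[CH:8]=[CH2:2])[c:1]c2)[N+]([O-])=O)c(CC)n1`

C8-C1 is the one bond to make, and no bond has to break, in the reaction as drawn: `c12c(C)cc(C)nc2n(Cc2cc(c(OC[CH:8]=[CH2:2])[c:1]c2)[N+]([O-])=O)c(CC)n1>>Cc1c2nc(n(Cc3c[c:1]4c(c(c3)[N+]([O-])=O)OC[C@@H:8]4[CH2:2])c2nc(C)c1)CC`. C2-C8, the double bond of the allyl group, drops to a single bond. In kind, the step is a closure of a five-membered ring by an aryl radical on an allyl group.

C1 is the ring carbon with the open valence, and it stands next to the ring carbon that carries the allyl oxygen. On the other side of that oxygen-bearing carbon sits the nitro group. C8 is the inner alkene carbon, joined to the oxygen through one methylene, so the new ring holds C1, C8, that methylene, the oxygen and the oxygen-bearing ring carbon. C2 stays outside this ring as a methylene end with the unpaired electron. Elsewhere on the benzene ring a methylene link carries the fused heterocycle.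

How close do C8 and C1 come at the transition state, and how much has the alkene bond stretched there? The transition state has C8-C1 measuring 2.32 Å at the saddle point, with C2-C8 measuring 1.34 Å in the transition state. Set beside these is a C2-C8 distance of 1.32 Å at the reactant end of the path. Next comes a C2-C8 distance of 1.48 Å in the path's last minimum, with a C8-C1 length of 1.52 Å at the product end.

How high is the climb, and where does the step finish? For the energies, the scale is gas-phase free energy (low modes treated after Grimme, 1 atm and 298 K), from the path's first minimum. Behind both energies and geometries stands OrbMol v2, a neural network potential. The step has a 2.8 kcal/mol barrier. It finishes with a reaction energy of -34.8 kcal/mol between the path's two minima. The path was traced from a single starting conformer. The potential imitates ωB97M-V with def2-TZVPD.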